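`COc1cccc([C@@H:8]([CH2:1][CH:7]=[CH2:4])[CH:9]=[CH2:3])c1`

I start with the ring of six atoms in which the bonds change: C8, C9, C3, C4, C7 and C1. Here is the step as drawn: `COc1cccc([C@@H:8]([CH2:1][CH:7]=[CH2:4])[CH:9]=[CH2:3])c1>>COc1cccc(/[CH:8]=[CH:9]\[CH2:3][CH2:4][CH:7]=[CH2:1])c1`. C8 carries the benzene ring with its methoxy group. C8 is also joined to C1 and C9. C1 is joined to C7, and C7 is doubly bonded to C4. C9 is doubly bonded to C3. So C3 and C4 are the two free ends. C4-C3 forms. C1-C8 breaks. C7-C1 rises to a double bond. C8-C9 rises to a double bond. C4-C7 drops to a single bond. C9-C3 drops to a single bond. The step drawn here, read from left to right, is a Cope rearrangement. In the calculation the six atoms form a chair at the saddle point.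

How high is that saddle point? What happens to its height when I change the kind of energy? What happens when I change the level, or the medium? Where does the step end?

I fix my convention now. What follows is electronic energy at ωB97M-V/def2-TZVP on geometries from B3LYP-D3(BJ)/def2-SVP in the gas phase, with each barrier counted from the reactant at its lowest located minimum, wherever nothing else is named. The climb comes out as a 39.4 kcal/mol barrier at ωB97M-V/def2-TZVP//B3LYP-D3(BJ)/def2-SVP in the gas phase, in electronic energy, above the reactant at its lowest located minimum.

Now the kinds of energy, one at a time. Zero-point energy is the vibrational energy that a molecule keeps even at absolute zero. With it counted, I have a 38.9 kcal/mol barrier at ωB97M-V/def2-TZVP//B3LYP-D3(BJ)/def2-SVP in the gas phase, in electronic energy with zero-point energy, above the reactant at its lowest located minimum. Enthalpy comes next, and I write down a 38.1 kcal/mol barrier at ωB97M-V/def2-TZVP//B3LYP-D3(BJ)/def2-SVP in the gas phase, in enthalpy, above the reactant at its lowest located minimum. Free energy brings me to a 40.9 kcal/mol barrier at ωB97M-V/def2-TZVP//B3LYP-D3(BJ)/def2-SVP in the gas phase, in free energy (harmonic, 1 atm), above the reactant at its lowest located minimum. Treating the low modes after Grimme gives a 40.2 kcal/mol barrier at ωB97M-V/def2-TZVP//B3LYP-D3(BJ)/def2-SVP in the gas phase, in free energy (low modes after Grimme, 1 atm), above the reactant at its lowest located minimum. Then I switch the standard state. The harmonic treatment gives a 40.9 kcal/mol barrier at ωB97M-V/def2-TZVP//B3LYP-D3(BJ)/def2-SVP in the gas phase, in free energy (harmonic, 1 M), above the reactant at its lowest located minimum. The low-mode treatment gives a 40.2 kcal/mol barrier at ωB97M-V/def2-TZVP//B3LYP-D3(BJ)/def2-SVP in the gas phase, in free energy (low modes after Grimme, 1 M), above the reactant at its lowest located minimum.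

Next I go back to electronic energy and vary the level. Keeping the structures of the saddle point and of the minima on both sides as B3LYP-D3(BJ)/def2-SVP gave them, the barrier in electronic energy above the reactant at its lowest located minimum in the gas phase is 31.3 kcal/mol at B3LYP-D3(BJ)/def2-SVP, 33.5 kcal/mol at PBE0-D3(BJ)/def2-TZVP, 39.1 kcal/mol at ωB97X-D/def2-SVP and 39.4 kcal/mol at ωB97M-V/def2-TZVP. I take the shifts one by one. From B3LYP-D3(BJ)/def2-SVP to PBE0-D3(BJ)/def2-TZVP//B3LYP-D3(BJ)/def2-SVP the barrier, counted from the reactant at its lowest located minimum, rises by 2.2 kcal/mol; both barriers are in electronic energy in the gas phase. From B3LYP-D3(BJ)/def2-SVP to ωB97X-D/def2-SVP//B3LYP-D3(BJ)/def2-SVP the barrier, counted from the reactant at its lowest located minimum, rises by 7.8 kcal/mol; both barriers are in electronic energy in the gas phase.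

Last, I surround the molecule with a continuum. The barrier, counted from the reactant at its lowest located minimum, moves by 0.1 kcal/mol on the way from the gas phase into a conductor-like polarizable continuum model of toluene, at B3LYP-D3(BJ)/def2-SVP, in electronic energy: the two values count as about the same. I swap the model. The barrier, counted from the reactant at its lowest located minimum, moves by 0.3 kcal/mol on the way from the gas phase into the SMD (solvation model based on density) continuum model of toluene, at B3LYP-D3(BJ)/def2-SVP, in electronic energy: the two values count as about the same. I swap the medium. The barrier, counted from the reactant at its lowest located minimum, moves by 0.4 kcal/mol on the way from the gas phase into the SMD (solvation model based on density) continuum model of acetonitrile, at B3LYP-D3(BJ)/def2-SVP, in electronic energy: the two values count as about the same. One model remains. The barrier, counted from the reactant at its lowest located minimum, moves by 0.1 kcal/mol on the way from the gas phase into a conductor-like polarizable continuum model of acetonitrile, at B3LYP-D3(BJ)/def2-SVP, in electronic energy: the two values count as about the same.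

That leaves the end of the path. The step carries a -4.2 kcal/mol reaction energy at B3LYP-D3(BJ)/def2-SVP in the gas phase, in electronic energy, between the minima at the two ends of the path. It carries a -2.6 kcal/mol reaction energy at ωB97M-V/def2-TZVP//B3LYP-D3(BJ)/def2-SVP in the gas phase, in electronic energy, between the minima at the two ends of the path.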